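The groups on the reacting carbons can be read straight off the drawing: `CN(C)/[CH:8]=[CH:4]/COC/[CH:5]=[CH:7]/[CH:1]=[CH2:6]>>CN(C)[C@H:8]1[CH2:6][CH:1]=[CH:7][C@@H:5]2COC[C@@H:4]21`. C8 carries the dimethylamino group. Its neighbour across the double bond, C4, carries a methylene that leads to the ether oxygen. From that oxygen a second methylene runs on to C5. C5 is double-bonded to C7, C7 is joined by a single bond to C1, and C1 is double-bonded to C6, a terminal methylene with nothing on it. So one molecule holds a diene running from C5 to C6 and an alkene between C8 and C4, and a chain of three atoms, carbon, oxygen, carbon, ties C4 to C5. Anyone who has made fused rings will call this an intramolecular Diels-Alder reaction.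

The ends of the diene are C5 and C6, and the alkene carbons are C4 and C8. The chain already links C4 with C5, so those two meet, and C6 meets C8. C6-C8 forms and C5-C4 forms, two new carbon-carbon bonds in the same step. C1-C7 rises to a double bond. C6-C1 drops to a single bond, C7-C5 drops to a single bond, and C8-C4 drops to a single bond. The product as drawn has a six-membered carbon ring, running C8, C6, C1, C7, C5, C4, with its one double bond between C1 and C7. Fused to it along the C5-C4 bond is a five-membered ring holding the oxygen and the two methylenes. The dimethylamino group ends up on C8, between C6 and the ring-fusion carbon C4, and the drawing fixes the stereocentres at C8, C5 and C4.

How high is the pass for this ring closure? Each number in a solvent rests on single points at the gas-phase geometries, in electronic energy at B3LYP-D3(BJ)/def2-SVP, and is set against the gas phase; the barrier is counted from the minimum at the reactant end of the path; up to 0.5 kcal/mol counts as about the same. In the calculation, this ring closure has a barrier of 24.6 kcal/mol in the gas phase. With the conductor-like model, acetonitrile lowers the barrier by 0.4 kcal/mol; toluene lowers it by 0.2 kcal/mol: both count as about the same as in the gas phase. With SMD, acetonitrile lowers the barrier by 0.3 kcal/mol; toluene leaves it unchanged to the tenth of a kcal/mol: both count as about the same as in the gas phase. Which of the two continuum models is used, the conductor-like one or SMD, moves the barrier by no more than 0.5 kcal/mol for either solvent. The charges are IAO charges. The labelled atoms are the six carbons C1, C4, C5, C6, C7 and C8 as drawn, and at them C6-C8 forms, C5-C4 forms, C1-C7 rises to a double bond, C6-C1 drops to a single bond, C7-C5 drops to a single bond and C8-C4 drops to a single bond. The labelled atoms bear about as much charge, whatever its sign, at the transition state as at the reactant end of the path. In every 100 steps computed alike whose labelled atoms bear about as much charge, signs aside, at the transition state, acetonitrile in the conductor-like model lowers the barrier in 51, raises it in 16 and leaves it about the same in 33: this step belongs to the 33 with about the same barrier; in SMD acetonitrile leaves this step's barrier about the same.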